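Before any number is quoted, which bonds have to change? In `C[Si](C)(C)C[C:1](=[CH2:8])/[CH:7]=[CH:2]\[CH3:5]` the hydrogen H5 sits on the methyl carbon C5. In `C[Si](C)(C)C/[C:1]([CH3:8])=[CH:7]/[CH:2]=[CH2:5]` it sits on C8. H5-C5 breaks and H5-C8 forms. The carbon chain between the two ends is redrawn in the same step. C5-C2 rises to a double bond, C2-C7 drops to a single bond, C7-C1 rises to a double bond, and C1-C8 drops to a single bond. The silyl group keeps its place on the methylene attached to C1, and none of its bonds change.

How high is the saddle point of this hydrogen shift, and does the answer depend on which kind of energy is meant? A convention has to be fixed at the start: energies are given in electronic energy at ωB97M-V/def2-TZVP//B3LYP-D3(BJ)/def2-SVP in the gas phase, unless something else is named, and a barrier is counted from the reactant at its lowest located minimum. Under that convention the calculation finds a barrier of 36.9 kcal/mol in electronic energy above the reactant at its lowest located minimum at ωB97M-V/def2-TZVP//B3LYP-D3(BJ)/def2-SVP in the gas phase.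

What does the vibrational ground state do to this figure? With that term included, the climb comes out as a barrier of 34.6 kcal/mol in electronic energy with zero-point energy above the reactant at its lowest located minimum at ωB97M-V/def2-TZVP//B3LYP-D3(BJ)/def2-SVP in the gas phase. And the thermal terms? As for the enthalpy, going from electronic energy to enthalpy at B3LYP-D3(BJ)/def2-SVP in the gas phase lowers the barrier, counted from the reactant at its lowest located minimum, by 3.2 kcal/mol.

What happens once the free energy is asked for? In the harmonic treatment, going from electronic energy to free energy (harmonic, 1 atm) at B3LYP-D3(BJ)/def2-SVP in the gas phase moves the barrier, counted from the reactant at its lowest located minimum, by 0.6 kcal/mol, which counts as about the same. The hydrogen shift then has a barrier of 36.4 kcal/mol in free energy (harmonic, 1 atm) above the reactant at its lowest located minimum at ωB97M-V/def2-TZVP//B3LYP-D3(BJ)/def2-SVP in the gas phase.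

A sceptic asks next whether the softest vibrations can be trusted as harmonic oscillators. With these modes handled after Grimme, the computed result is a barrier of 35.7 kcal/mol in free energy (low modes after Grimme, 1 atm) above the reactant at its lowest located minimum at ωB97M-V/def2-TZVP//B3LYP-D3(BJ)/def2-SVP in the gas phase.

One choice remains. The standard state of a free energy for dissolved species is a fixed reference concentration of one mole per litre, in place of the reference pressure used for a gas. What does this choice do to a step with one reactant and one product? At that reference concentration the saddle point stands at a barrier of 35.7 kcal/mol in free energy (low modes after Grimme, 1 M) above the reactant at its lowest located minimum at ωB97M-V/def2-TZVP//B3LYP-D3(BJ)/def2-SVP in the gas phase.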